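I have one drawing in front of me, and I read it from left to right: `c1ccc([N-:1][N+:9]#[CH:6])cc1.CC(=O)O[CH:7]=[CH2:8]>>CC(=O)O[C@H:7]1[N:1](c2ccccc2)[N:9]=[CH:6][CH2:8]1`.

The forecaster thought of a linear dipole with two reactive ends at C6 and N1. The step drawn here, read from left to right, is a 1,3-dipolar cycloaddition of a nitrile imine to an alkene. Partner A is `[CH:6]#[N+:9][N-:1]c1ccccc1`, which bears N1, C6 and N9, and partner B is `[CH2:8]=[CH:7]OC(C)=O`, which bears C7 and C8.

I commit to the atoms. C6 joins C8. N1 joins C7. Those two bonds form, and a five-membered ring closes. C7 keeps the ester oxygen and sits next to N1. N1 keeps the phenyl group. N9 ends up double-bonded to C6, and the C7-C8 double bond drops to a single bond.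

Next I follow the forecaster's reasoning on these ends. It expected the ester oxygen to push electron density onto C8. That should make C8 the more nucleophilic end of the alkene. The forecaster reasoned that C6 should carry the largest coefficient in the low-lying empty orbital of the dipole. The forecaster concluded that the strongest orbital pairing should join C6 to C8. It expected that pair to stand closer at the transition state. The phenyl group should shield N1. N1 should approach the substituted carbon C7 from a greater distance.

I move to the height of the climb. The forecaster judged the dipole to be reactive and high in energy. It thought the alkene a good partner for such a dipole. The stabilisation of the complex of the two partners would have to be paid back on top. A range-separated functional should also give a somewhat stiffer barrier.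

I move to the look of the saddle point. The forecaster expected an early transition state. Both forming bonds should still be long there. Dipole and alkene should be only slightly bent. It reasoned that forming two bonds from a pi system and a dipole should release a great deal of energy. That release should place the saddle point close to the reactants.

Now I open the calculation and take one question at a time. Is there a true saddle point? The optimised structure has a single imaginary frequency of 371i cm-1. The path runs in one stage. C6-C8 makes up 83% of the stretching of the two forming bonds in the imaginary mode, and N1-C7 makes up 17% of the stretching of the two forming bonds in the imaginary mode.

Now the C6-C8 distance. I find C6-C8 at 2.28 Å at the transition state. The forecast of 2.15 Å for C6-C8 was 0.13 Å too short, which counts as a hit.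

I turn to the other forming bond and find N1-C7 at 2.55 Å. The forecast of 2.55 Å for N1-C7 was exactly right, which counts as a hit.

For scale, I note C6-C8 at 1.51 Å at the product end of the path and N1-C7 at 1.45 Å.

Before the energy I check the frontier orbitals. For the two pairings, the gap from the HOMO of partner A to the LUMO of partner B at B3LYP-D3(BJ)/def2-SVP, 5.4 eV, and the gap from the HOMO of partner B to the LUMO of partner A at B3LYP-D3(BJ)/def2-SVP, 5.5 eV, are about the same.

The height comes next. Unless something else is named, an energy here is an electronic energy at ωB97M-V/def2-TZVP on geometries from B3LYP-D3(BJ)/def2-SVP in the gas phase and a barrier is counted from the complex of the two partners. The climb in this step comes out as a barrier of 9.9 kcal/mol in electronic energy above the complex of the two partners at ωB97M-V/def2-TZVP//B3LYP-D3(BJ)/def2-SVP in the gas phase. The blind forecast of 13.0 kcal/mol for the barrier in electronic energy above the complex of the two partners at ωB97M-V/def2-TZVP//B3LYP-D3(BJ)/def2-SVP in the gas phase was 3.1 kcal/mol too high. For the whole path, the calculation gives a reaction energy that comes to -66.7 kcal/mol in electronic energy between the minima at the two ends of the path at ωB97M-V/def2-TZVP//B3LYP-D3(BJ)/def2-SVP in the gas phase.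

Last, how far have the bonds come? Bond orders are Wiberg bond orders in the IAO basis and charges are IAO charges, at B3LYP-D3(BJ)/def2-SVP. I read a C6-C8 bond order of 0.27 at the transition state and an N1-C7 bond order of 0.16. Inside the partners I note a C8-C7 bond order of 1.65, a C6-N9 bond order of 2.14 and an N9-N1 bond order of 1.40. C6-C8 stands at 26% of its change in bond order, and N1-C7 stands at 15% of its change in bond order. On average the two forming bonds stand at 21% of their change in bond order. Along the path C6-C8 changes before N1-C7. The blind forecast that the transition state would be early holds: the transition state is early.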